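Exam question: what happens, bond by bond, in the step `F[C:9]F.CC[SiH3:6]>>CC[SiH2:6][CH:9](F)F`, and how high is its barrier?

C9-Si6 forms, C9-H6 forms and Si6-H6 breaks. That makes two bonds made and one broken, and both new bonds end on C9. As drawn, from left to right, this step is an insertion of a singlet carbene into the Si-H bond of a hydrosilane. Partner A is `F[C:9]F`, which bears C9, and partner B is `CC[SiH3:6]`, which bears H6 and Si6.

As drawn, C9 stands between two fluorine atoms and has no third neighbour. Si6 bears an ethyl group, H6 and two further hydrogen atoms. In the product, C9 carries both fluorine atoms, Si6 and the former H6, while Si6 keeps its ethyl group and its two other hydrogen atoms. The atom H6 has therefore changed its partner from silicon to carbon, and the two fluorine atoms and the ethyl group stay where they are.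

Several questions stand open. What lengths do the three reacting bonds have at the saddle point? Does the path pass through an intermediate? Does one partner hand charge to the other? Which partner pays for the bending?

The optimised saddle point has 2.08 Å for C9-Si6 and 1.70 Å for C9-H6 and 1.59 Å for Si6-H6 at the transition state. For comparison, the bond that breaks starts from an Si6-H6 distance of 1.50 Å at the reactant end of the path. The new bonds end with a C9-Si6 distance of 1.93 Å at the product end of the path and a C9-H6 distance of 1.11 Å.

From here on, by bond order is meant the Wiberg bond order in the IAO basis, by charge the IAO charge, at B3LYP-D3(BJ)/def2-SVP. How far has each bond come? The saddle point carries C9-Si6 with a bond order of 0.51 at the transition state, C9-H6 with a bond order of 0.38 and Si6-H6 with a bond order of 0.53. Around C9, C9-Si6 has covered 59% of the way to its product bond order, and C9-H6 has covered 40% of the way to its product bond order. For the bond that breaks, Si6-H6 has covered 44% of the way to its product bond order.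

Now the bonds in pairs. At the transition state, C9-H6 is less advanced than C9-Si6, and C9-Si6 is further along than Si6-H6 at the transition state. In the remaining pair, at the transition state, Si6-H6 and C9-H6 are about equally far along.

Where on the path does the saddle point lie? The three forming and breaking bonds have made 48% of their change in bond order on average at the transition state, and the saddle point is central. As for an intermediate, the path runs in one stage.

What moves across the saddle point? The calculation finds a single imaginary frequency of 430i cm-1, and C9-H6 makes up 79% of the stretching of the three forming and breaking bonds in the imaginary mode.

Which partner gives electrons? Partner B has given up 0.14 e of charge at the transition state, and partner A has taken up 0.14 e of charge at the transition state.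

Energies come in next. Energies are given in free energy (harmonic, 1 atm) at ωB97M-V/def2-TZVP//B3LYP-D3(BJ)/def2-SVP in the gas phase and a barrier is counted from the separated molecules, unless something else is named.

What does it cost to bend each partner into its shape at the saddle point? The electronic distortion energy of partner A at B3LYP-D3(BJ)/def2-SVP in the gas phase, 0.7 kcal/mol, is smaller than that of partner B, 9.3 kcal/mol. The two bent partners then meet with an electronic interaction energy of -1.3 kcal/mol between the two distorted partners at the transition state at B3LYP-D3(BJ)/def2-SVP in the gas phase.

How high is the barrier? The calculation arrives at a 24.0 kcal/mol barrier at ωB97M-V/def2-TZVP//B3LYP-D3(BJ)/def2-SVP in the gas phase, in free energy (harmonic, 1 atm), above the separated molecules.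

Where does the step end? In the calculation it closes with a reaction energy of -40.7 kcal/mol at ωB97M-V/def2-TZVP//B3LYP-D3(BJ)/def2-SVP in the gas phase, in free energy (harmonic, 1 atm), between the separate, relaxed molecules of the two sides.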